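At what point of its path does the saddle point of the step `CC(=O)N(C)[C:9]1=[CH:4][CH:3]=[C:6](C)[CH2:1][S:5](=O)(=O)[CH2:10]1>>CC(=O)N(C)[C:9](/[CH:4]=[CH:3]\[C:6](C)=[CH2:1])=[CH2:10].O=[S:5]=O` lie, and where does that stand among steps of its class?

The bonds to break are C1-S5 and C10-S5, both at S5; the drawing shows no bond forming between atoms that were apart in the reactant. The reactant `CC(=O)N(C)[C:9]1=[CH:4][CH:3]=[C:6](C)[CH2:1][S:5](=O)(=O)[CH2:10]1` is a seven-membered ring of six carbon atoms and one sulfur atom. Going round the ring, the atoms run C9, C4, C3, C6, C1, S5, C10, and C10 is bonded back to C9. S5 carries two oxygen atoms, each by a double bond. The ring holds two carbon-carbon double bonds, C4-C9 and C6-C3, and C3-C4 joins them as a single bond. The products are `C=C(C)/C=C\C(=C)N(C)C(C)=O`, an open chain of six carbon atoms with three double bonds, and `O=S=O`.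

As drawn, from left to right, this step is a cheletropic loss of sulfur dioxide from a 2,7-dihydrothiepine 1,1-dioxide to a hexa-1,3,5-triene whose middle double bond is cis along the chain.

Both C1 and C10 are methylene groups, each with two hydrogen atoms and each bonded to S5. Their neighbours differ. C1 is bonded to C6, which bears a methyl group. C10 is bonded to C9, which bears a nitrogen atom, and this nitrogen carries a methyl group and an acetyl group. C3 and C4 each carry one hydrogen atom and no other substituent. When C1-S5 and C10-S5 break, S5 leaves with both its oxygen atoms, and the six carbon atoms stay as one chain, with C1 and C10 as its two methylene ends. Along that chain the bonds rearrange. C1-C6 rises to a double bond, C3-C4 rises to a double bond, and C9-C10 rises to a double bond. C6-C3 drops to a single bond, and C4-C9 drops to a single bond. In the chain the methyl group stays on C6 and the nitrogen group stays on C9, each on an inner carbon next to a methylene end.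

At B3LYP-D3(BJ)/def2-SVP in the gas phase: electronic energies, counted from the minimum at the reactant end of the path; a bond's progress is the share made of its change in Wiberg bond order between the path's two ends.

This step's barrier is 18.6 kcal/mol and its reaction energy +9.2 kcal/mol.

At the saddle point C1-S5 measures 2.49 Å (bond order 0.22) and C10-S5 measures 2.06 Å (bond order 0.49).

On the mean the two breaking bonds have come 54% of their way at the saddle point; the 106 steps of its class computed alike show a median of 64%, eight of ten between 59% and 67%: this step lies under the lower end of that span.

Halved at the median of their reaction energies, +12.3 kcal/mol, these steps show a median of 63% at the saddle points of the less uphill half and of 65% in the other half: 2 points apart, the less uphill half the less far along, but step by step the tie is weak (a correlation of +0.47 between reaction energy and progress; under +0.50): in this class the two halves do not part clearly; this step is of the less uphill half.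

Its class beside two others computed alike, in the order of their median reaction energies; each gives that median and the median of how far the bonds have come at the saddle points: 78 steps of the kind a Diels-Alder reaction with an alkyne as the dienophile: -54.9 kcal/mol, 29%; 66 steps of the kind a 1,3-dipolar cycloaddition of a diazo compound to an imine: -14.9 kcal/mol, 37%; this step's own class, 106 steps: +12.3 kcal/mol, 64%.

Eight of ten or more of the steps of this step's class keep within 5 points of its median; allow for as much on a next step of the class. On the same geometries the more reliable ωB97M-V/def2-TZVP gives this step a barrier of 34.5 kcal/mol and a reaction energy of +20.3 kcal/mol. At ωB97M-V/def2-TZVP the median reaction energy for this step's class would be about +22 kcal/mol in place of +12.3 kcal/mol.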